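Groups at the reacting atoms first. In `COc1cccc([C:5](=[O:9])[CH:7]=[C:8]=[O:6])c1` the ketone carbon C5 carries an aryl ring with a methoxy group in the meta position, and O9 is its carbonyl oxygen. Next to C5 stands C7, which bears one hydrogen and is double-bonded to the ketene carbon C8, and C8 carries O6. In `CO[C:1]#[CH:4]` the alkyne carbon C1 carries a methoxy group, and the other alkyne carbon, C4, carries a hydrogen. The whole thing as drawn: `COc1cccc([C:5](=[O:9])[CH:7]=[C:8]=[O:6])c1.CO[C:1]#[CH:4]>>COc1cccc(-[c:5]2[o:9][c:1](OC)[cH:4][c:8](=[O:6])[cH:7]2)c1`. As drawn, from left to right, this step is a [4+2] cycloaddition of an alpha-oxoketene with an alkyne to a 4H-pyran-4-one.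

Now the bonds, one at a time. Two bonds form, both between the two molecules: O9-C1 joins the carbonyl oxygen to the methoxy-bearing alkyne carbon, and C8-C4 joins the ketene carbon to the hydrogen-bearing one. Inside the ketene part, O9-C5 drops to a single bond, C5-C7 rises to a double bond, and C7-C8 drops to a single bond. C1-C4 is a triple bond in the alkyne and a double bond in the product. Note that C8-O6 is drawn as a double bond on both sides of the arrow. The aryl ring and both methoxy groups hold none of the changing bonds. New in the product is a six-membered ring of O9, C1, C4, C8, C7 and C5, with the ring oxygen O9 between C5 and C1. The aryl ring stays on C5, the methoxy group on C1 and the carbonyl oxygen O6 on C8, and C4 and C7 have one hydrogen each.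

On geometries from B3LYP-D3(BJ)/def2-SVP throughout: electronic energies in the gas phase, with barriers from the separated molecules. The barrier of this step: 3.4 kcal/mol at B3LYP-D3(BJ)/def2-SVP; 6.5 kcal/mol at B3LYP-D3(BJ)/def2-TZVP; the move, +3.1 kcal/mol. The class's own record, 47 steps computed alike: a median move of +3.4 kcal/mol, eight of ten from +2.9 kcal/mol to +4.1 kcal/mol: this step lies inside that span. For a next step of this class computed alike: add the class's median to the barrier at B3LYP-D3(BJ)/def2-SVP and allow for 0.7 kcal/mol: so near the sum came to the barrier at B3LYP-D3(BJ)/def2-TZVP in eight of ten or more of these steps. For this step too the sum came within the allowance: 6.8 kcal/mol, 0.3 kcal/mol from its barrier at B3LYP-D3(BJ)/def2-TZVP.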